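`CC(=O)[CH:3]=[N+:9]=[N-:8].c1cc(C[C:7]#[CH:1])co1>>CC(=O)[C@@H:3]1[N:9]=[N:8][C:7](Cc2ccoc2)=[CH:1]1`

`C[CH:3]=[N+:9]=[N-:8].c1cc(C[C:7]#[CH:1])co1>>C[C@@H:3]1[N:9]=[N:8][C:7](Cc2ccoc2)=[CH:1]1`

As drawn, from left to right, either reaction is a 1,3-dipolar cycloaddition of a diazo compound to an alkyne.

What stays the same in the two reactions is the alkyne and the diazo unit that meets it. The alkyne carries a hydrogen on its end carbon C1, and its inner carbon C7 is joined through a methylene group to a furan ring, which has no bond that changes as drawn. The diazo unit is the chain C3, N9, N8, with N8 at its end and one hydrogen on C3. In the acetyl member and the methyl member alike, two bonds form: C3-C1 and N8-C7. No bond breaks as drawn. C3-N9 drops to a single bond, and the triple bond C1-C7 becomes a double bond. The one group that is changed stands on C3: the acetyl member has an acetyl group there, joined through its carbonyl carbon, and the methyl member has a methyl group. That group sits directly on an atom that gains a bond. Each product is a ring of five atoms, C3, N9, N8, C7 and C1, with a double bond between N9 and N8 and another between C7 and C1. In it C3 carries its hydrogen and the acetyl or methyl group, and C7 keeps the methylene link to the furan.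

All barriers here are electronic energies from one level, B3LYP-D3(BJ)/def2-SVP; no structure is optimised anew in the solvent model: the geometries are the gas-phase ones; both members' barriers are counted from the separated molecules; no lower barrier is named where the two lie within 1.0 kcal/mol.

In the gas phase, the acetyl member has a barrier of 13.3 kcal/mol and the methyl member one of 10.9 kcal/mol: the two lie 2.4 kcal/mol apart, and the methyl member has the lower barrier.

For the acetyl member the barrier in a conductor-like polarizable continuum model of acetonitrile is 16.8 kcal/mol, for the methyl member it is 12.2 kcal/mol; the methyl member's is the lower by 4.6 kcal/mol.

The change from the gas phase to the conductor-like model of acetonitrile moves the acetyl member's barrier by +3.5 kcal/mol and the methyl member's by +1.3 kcal/mol; the methyl member's barrier less the acetyl member's makes a gap of -2.4 kcal/mol before the change and of -4.6 kcal/mol after, a move of 2.2 kcal/mol.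

Among 326 counted pairs that 312 reactions of the class form, a gap moves by 0.6 kcal/mol in the median where a barrier moves by 1.5 kcal/mol (sizes alone), and by 1.4 kcal/mol or less in eight pairs of ten; 225 of the pairs have a gap that is called in the gas phase: in the conductor-like model of acetonitrile the order is kept in 203 of these, turned round in 1 and too close to call in 21; the count takes in this pair too.

With a further pair of the class in view, carry the gap over from the gas phase to the conductor-like model of acetonitrile unchanged and allow 1.4 kcal/mol, which covers eight cases of ten; a barrier by itself moves by 1.5 kcal/mol in the median, at least twice as far as a gap (0.6 kcal/mol); how true the continuum model is lies outside these numbers.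

This pair's own move of the gap, 2.2 kcal/mol, lies beyond the 1.4 kcal/mol that covers eight cases of ten; the order of the two holds, with the methyl member the lower in the gas phase as in the conductor-like model of acetonitrile.

How often such an estimate holds was counted on some computed cases of the class; for further cases it may hold less often.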